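Student: How close can somebody get to this transition state from the drawn structures alone, and where did the forecast land?

Tutor: Let us begin with what the forecaster could see. It had the two structures, `C[C:1]1([CH:7]=[C:3]=[O:4])C=N[N:8]1N` and `C[c:1]1cn[n:8](N)[c:3](=[O:4])[cH:7]1`, the list of bonds that change, and the level and medium of the calculation to come. It had no energy, no length and no bond order.

The drawing itself says a good deal. C1 is a ring carbon that carries a methyl group and a side chain, and this chain runs through C7 to C3, which bears O4. N8 is the ring neighbour of C1 and carries an amino group. In the product N8 is joined to C3. So N8-C3 forms and N8-C1 breaks, and the atoms C7 and C3 become members of the ring. The reacting atoms N8, C1, C7 and C3 make up a ring of four atoms at the saddle point.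

Now the reasoning. The forecaster pictured N8 as a nitrogen with a lone pair that its amino group would make available. It reasoned that C3 should attract this lone pair, because the oxygen O4 was thought to pull electron density away from it. The forecaster expected the methyl group and the neighbouring ring double bond to steady a developing positive character at C1. With both reacting ends built into one molecule, the forecaster expected an intermediate barrier, and it reasoned that cleaving a saturated carbon-nitrogen bond would still cost something. For the geometry, the forecaster expected the two partial bonds to be alike in length. For the position, the forecaster reasoned that a step releasing much energy should not have a late transition state, and it judged that the saddle point would be central.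

Next, the results. The saddle point has a single imaginary frequency of 355i cm-1, and the path runs in one stage. At that point the calculation gives 1.65 Å for N8-C3 and 1.93 Å for N8-C1 at the transition state. For reference, the calculation gives N8-C1 measuring 1.52 Å at the reactant end of the path, and it gives N8-C3 measuring 1.42 Å at the product end of the path.

To speak of how far each bond has come we need a convention: by bond order is meant the Wiberg bond order in the IAO basis, by charge the IAO charge, at B3LYP-D3(BJ)/def2-SVP. On that scale, N8-C3 has covered 65% of the way to its product bond order at the transition state, and N8-C1 has covered 50% of the way to its product bond order. The calculation also gives a synchronicity of 0.87 at the transition state.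

For the energies a convention is needed as well: barriers are counted from the minimum at the reactant end of the path; unless something else is named they are given in electronic energy, in the gas phase, at ωB97M-V/def2-TZVP//B3LYP-D3(BJ)/def2-SVP. The climb then comes out as a barrier of 30.8 kcal/mol in electronic energy above the minimum at the reactant end of the path at ωB97M-V/def2-TZVP//B3LYP-D3(BJ)/def2-SVP in the gas phase. Across the whole step the calculation gives a reaction energy of -56.9 kcal/mol in electronic energy between the minima at the two ends of the path at ωB97M-V/def2-TZVP//B3LYP-D3(BJ)/def2-SVP in the gas phase.

Now the verdicts, item by item. On the barrier: the blind forecast of 23.0 kcal/mol for the barrier in electronic energy above the minimum at the reactant end of the path at ωB97M-V/def2-TZVP//B3LYP-D3(BJ)/def2-SVP in the gas phase came out 7.8 kcal/mol too low. On N8-C3: the blind forecast of 2.00 Å for N8-C3 at the transition state came out 0.35 Å too long. On N8-C1: the forecast of 1.90 Å for N8-C1 came out 0.03 Å too short, which counts as a hit. On the position of the saddle point: the blind forecast that the transition state would be central holds: the transition state is central.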